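The question is which bonds change in the step `C[C:8](C)=[C:2]=O.CC[C:6]#[C:1]C>>CC[C:6]1=[C:1](C)[C:2](=O)[C:8]1(C)C`, how high its barrier is, and what to allow for on a next step of the same class. In the ketene `C[C:8](C)=[C:2]=O`, C8 carries two methyl groups and is doubly bonded to C2, and C2 in turn carries the oxygen through a second double bond. In the alkyne `CC[C:6]#[C:1]C`, C1 and C6 are joined by the triple bond; C1 carries a methyl group and C6 an ethyl group, so the two alkyne carbons are substituted differently. None of the four atoms C1, C2, C6 and C8 carries a hydrogen. As drawn, from left to right, this step is a [2+2] cycloaddition of a ketene with an alkyne to a cyclobutenone. Two bonds form, and each joins one molecule to the other. C8-C6 forms between the ketene carbon with the two methyl groups and the alkyne carbon with the ethyl group. C2-C1 forms between the ketene carbon bearing the oxygen and the alkyne carbon with the methyl group. C8-C2 drops to a single bond. C1-C6, the triple bond of the alkyne, drops to a double bond. The double bond from C2 to oxygen stays as drawn, and the bonds to the methyl and ethyl groups stay as drawn too. Every atom of both reactants stands in the one product, and no hydrogen changes its place. New in `CC[C:6]1=[C:1](C)[C:2](=O)[C:8]1(C)C` is a four-membered carbon ring running C6, C1, C2, C8: C2 is now a ring carbonyl carbon, C8 a ring carbon bearing two methyl groups, and C1 and C6 the ring double bond, with the methyl group on C1 and the ethyl group on C6. Both barriers are electronic energies in the gas phase, counted from the separated molecules, on geometries from B3LYP-D3(BJ)/def2-SVP. The barrier of this step: 16.9 kcal/mol at B3LYP-D3(BJ)/def2-SVP; 23.3 kcal/mol at ωB97M-V/def2-TZVP; the move, +6.4 kcal/mol. For that change the class's median is +6.7 kcal/mol over 51 steps computed alike; eight of ten lie between +5.7 kcal/mol and +7.8 kcal/mol; this step lies inside that span. Add the class's median to a barrier at B3LYP-D3(BJ)/def2-SVP: in eight of ten or more of these steps the sum lay within 1.1 kcal/mol of the barrier at ωB97M-V/def2-TZVP; on a next step of the class allow for as much. On this step itself 16.9 kcal/mol with the median added gives 23.6 kcal/mol, 0.3 kcal/mol from the 23.3 kcal/mol at ωB97M-V/def2-TZVP: within that allowance; taken as it is, the barrier at B3LYP-D3(BJ)/def2-SVP misses that at ωB97M-V/def2-TZVP by 6.4 kcal/mol; this step is itself among the 51 steps counted.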